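Notes to self: read the drawing before anything else. The lactone `CC[C@@:8]1(c2ccc(Cl)cc2)[CH2:5][C:2](=O)[O:7]1` is a four-membered ring of C8, C5, C2 and O7. C8 carries an ethyl group and a para-chlorophenyl group, has no hydrogen, and is a stereocentre, bonded in the ring to O7 and C5. Next to it, C5 is a plain methylene: two hydrogens plus its ring bonds to C8 and C2. C2 is the carbonyl carbon, holding the exocyclic oxygen, which has no label, along with O7 and C5. O7 is the ring oxygen and links C2 to C8. The whole step as drawn: `CC[C@@:8]1(c2ccc(Cl)cc2)[CH2:5][C:2](=O)[O:7]1>>CC[C:8](c1ccc(Cl)cc1)=[CH2:5].O=[C:2]=[O:7]`. The step drawn here, read from left to right, is a loss of carbon dioxide from a beta-lactone ([2+2] cycloreversion to an alkene).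

Two ring bonds break, C5-C2 and C8-O7, and these two share no atom. The remaining two ring bonds stay in place and change order: C5-C8 rises to a double bond, and O7-C2 rises to a double bond. No bond forms between atoms that were unbonded in the lactone, so the ring comes apart into two molecules, one holding C5 and C8, the other holding C2, O7 and the carbonyl oxygen. The ethyl group and the chlorophenyl group stay on C8, and the chlorine stays on its aromatic ring. What is new in `[CH2:5]=[C:8](CC)c1ccc(Cl)cc1` is the terminal alkene: C5 is a methylene end, and C8 bears the ethyl and aryl groups and is a stereocentre no longer. In `O=[C:2]=[O:7]`, C2 now bears two double bonds to oxygen.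

The geometries come from B3LYP-D3(BJ)/def2-SVP; the barriers, electronic energies in the gas phase, count from the reactant at its lowest located minimum. The barrier of this step: 32.4 kcal/mol at B3LYP/def2-SVP; 31.6 kcal/mol at B3LYP-D3(BJ)/def2-SVP; the move, -0.8 kcal/mol. Of its class 166 steps are computed alike: for them that move has a median of -0.8 kcal/mol, and eight of ten lie between -1.3 kcal/mol and -0.5 kcal/mol: this step lies inside that span. Add the class's median to a barrier at B3LYP/def2-SVP: in eight of ten or more of these steps the sum lay within 0.5 kcal/mol of the barrier at B3LYP-D3(BJ)/def2-SVP; on a next step of the class allow for as much. On this step itself 32.4 kcal/mol with the median added gives 31.6 kcal/mol, 0.0 kcal/mol from the 31.6 kcal/mol at B3LYP-D3(BJ)/def2-SVP: within that allowance.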